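How close can somebody come to the barrier and the transition state of this step with nothing but the structures?

Start with what the forecaster had in front of it. It could see the two sides of the reaction, the bonds that change, the level and the medium. It could see no number of the calculation: no energy, no distance, no bond order. Here is the drawing it had: `COC(=O)[C:4]1=[C:2](c2ccccc2F)[CH2:3][S:5](=O)(=O)[CH2:6]1>>COC(=O)[C:4]([C:2](c1ccccc1F)=[CH2:3])=[CH2:6].O=[S:5]=O`.

As drawn, from left to right, this step is a cheletropic loss of sulfur dioxide from a 3-sulfolene to a diene.

Read the left side slowly, the way the forecaster had to. The ring has five atoms: C2, C3, S5, C6 and C4. S5 carries two oxygens and stands between two methylene carbons, C3 and C6. C2 and C4 are joined by the double bond of the ring. C2 bears the fluorophenyl ring, and C4 bears the methyl ester group. On the right side S5 has left with its two oxygens, and C3-S5 and C6-S5 are broken. The C2-C4 bond drops to a single bond, C3-C2 rises to a double bond, and C4-C6 rises to a double bond. The diene on the right therefore keeps both groups on its two inner carbons, and its methylene ends are C3 and C6.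

Now follow the forecaster's thinking. The forecaster reasoned that the ring would have to stretch both bonds to sulfur before the new double bonds were well developed. It reasoned that groups on C2 and C4 could not directly stabilise radical or ionic character at C3 or C6. The barrier should then lie close to that of the unsubstituted ring. The two halves of the ring were expected to differ. The forecaster mistakenly reasoned that the ester on C4 could delocalize developing charge at that end (charge at C6 can spread to C2, but not to C4 or its ester), so it expected C6-S5 to be a little longer than C3-S5 at the saddle point. Both bonds should be stretched beyond a normal carbon-sulfur single bond and should still fall short of cleavage. The new terminal double bonds should be partly formed at that point. The forecaster concluded that the transition state would be central.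

Turn now to the calculation. The level is ωB97M-V/def2-TZVP//B3LYP-D3(BJ)/def2-SVP in the gas phase and the energies are given in electronic energy, unless something else is named; a barrier is counted from the reactant at its lowest located minimum. Across the step as a whole the calculation has a reaction energy in electronic energy between the separate, relaxed molecules of the two sides at ωB97M-V/def2-TZVP//B3LYP-D3(BJ)/def2-SVP in the gas phase that comes to 18.7 kcal/mol. On the climb to the saddle point, keeping the structures of the saddle point and of the minima on both sides as B3LYP-D3(BJ)/def2-SVP gave them, the barrier in electronic energy above the reactant at its lowest located minimum in the gas phase is 20.6 kcal/mol at B3LYP-D3(BJ)/def2-SVP, 26.2 kcal/mol at B3LYP-D3(BJ)/def2-TZVP, 31.2 kcal/mol at M06-2X/6-31G(d), 29.3 kcal/mol at ωB97X-D/def2-SVP and 34.2 kcal/mol at ωB97M-V/def2-TZVP. The blind forecast of 35.0 kcal/mol for the barrier in electronic energy above the reactant at its lowest located minimum at ωB97M-V/def2-TZVP//B3LYP-D3(BJ)/def2-SVP in the gas phase was 0.8 kcal/mol too high, which counts as a hit.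

The saddle point itself comes next. It has a single imaginary frequency of 323i cm-1, and the path runs in one stage. Of the stretching of the two breaking bonds in the imaginary mode, C3-S5 makes up 49%.

Take C3-S5. The path opens with a C3-S5 distance of 1.84 Å at the reactant end of the path, and the saddle point holds a C3-S5 distance of 2.34 Å at the transition state. The forecast of 2.30 Å for C3-S5 was 0.04 Å too short, which counts as a hit.

The next bond to ask about is C6-S5. The path opens here with a C6-S5 distance of 1.83 Å at the reactant end of the path, and the optimised saddle point has a C6-S5 distance of 2.32 Å at the transition state. The forecast of 2.42 Å for C6-S5 was 0.10 Å too long, which counts as a hit. Set side by side, C3-S5 at the transition state, 2.34 Å, and C6-S5, 2.32 Å, are about the same.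

That leaves the look of the saddle point as a whole. For this question, by bond order is meant the Wiberg bond order in the IAO basis, by charge the IAO charge, at B3LYP-D3(BJ)/def2-SVP. The two bonds to sulfur stand at a C3-S5 bond order of 0.33 at the transition state and a C6-S5 bond order of 0.34. In the carbon chain the computed structure has a C3-C2 bond order of 1.39, a C4-C6 bond order of 1.37 and a C2-C4 bond order of 1.38. The sulfur atom deserves a look as well: the path opens with a charge of 1.93 e on S5 at the reactant end of the path, and the saddle point has a charge of 1.52 e on S5 at the transition state. C3-S5 has made 60% of its change in bond order, and C6-S5 has made 55% of its change in bond order. The two breaking bonds have made 58% of their change in bond order on average. The two breaking bonds also come with a synchronicity of 0.96 at the transition state. The blind forecast that the transition state would be central holds: the transition state is central.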